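What does it cost to get over the top of this step? The reaction as drawn is `CCC(=O)/[C:1](=[CH:4]/[N-:2][N+:3]#[C:7]C)[CH3:10]>>CCC(=O)[C:1](/[CH:4]=[N:2]\[N:3]=[CH:7]\C)=[CH2:10]`.

The step drawn here, read from left to right, is a [1,6] shift of hydrogen from a methyl group, cis to the dipole on the far carbon of the vinyl group, to the nitrile carbon of an N-vinyl nitrile imine, giving an azine. This shift is one of two rival steps of this nitrile imine, and this calculation does not show it to beat the other, ring closure to a 4H-pyrazole.

Start with the drawing. One bond forms, H10-C7, and one breaks, H10-C10. C10 is the methyl carbon on C1, and it ends up as a methylene end. C1 also carries the ketone group with its ethyl chain. C7 is the nitrile carbon, and it keeps its own methyl group. Formal charges sit on N2 (minus) and N3 (plus) in the reactant, and the product has none. The chain between the two carbons has to reorganise as well: C10-C1 rises to a double bond, C1-C4 drops to a single bond, C4-N2 rises to a double bond, and N3-C7 goes from triple to double as drawn.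

That leaves open questions. Where does H10 stand at the saddle point: closer to C10 or closer to C7? How far has each bond come? Does the chain shift in the same movement?

The optimised saddle point has H10-C7 at 1.36 Å and H10-C10 at 1.34 Å at the transition state. For comparison, the calculation has H10-C10 at 1.10 Å at the reactant end of the path and H10-C7 at 1.10 Å at the product end of the path.

For the progress of each bond, note that charges are IAO charges and bond orders are Wiberg bond orders in the IAO basis, at B3LYP-D3(BJ)/def2-SVP. The two bonds to the moving hydrogen stand at H10-C7 with a bond order of 0.44 at the transition state and H10-C10 with a bond order of 0.48. In the calculation, H10-C7 has made 47% of its change in bond order, and H10-C10 has made 50% of its change in bond order. As for the pair, H10-C10 and H10-C7 are about equally far along at the transition state. On the position of the saddle point, the transition state is central.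

The chain bonds show C4-N2 with a bond order of 1.40 at the transition state and C1-C4 with a bond order of 1.40. Further out stand C10-C1 with a bond order of 1.27 and N3-C7 with a bond order of 1.99. Taking the whole path, along the path the bonds change in one stage.

Does H10 pick up charge on its way across? The calculation has H10 with a charge of 0.12 e at the reactant end of the path and H10 with a charge of 0.12 e at the transition state.

Now the cost. Here, unless something else is named, an energy here is an electronic energy at PBE0-D3(BJ)/def2-TZVP on geometries from B3LYP-D3(BJ)/def2-SVP in the gas phase and a barrier is counted from the minimum at the reactant end of the path. Getting over the top takes a 22.6 kcal/mol barrier in electronic energy above the minimum at the reactant end of the path at PBE0-D3(BJ)/def2-TZVP//B3LYP-D3(BJ)/def2-SVP in the gas phase. The step closes with a -13.5 kcal/mol reaction energy in electronic energy between the minima at the two ends of the path at PBE0-D3(BJ)/def2-TZVP//B3LYP-D3(BJ)/def2-SVP in the gas phase.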